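`C[Si](C)(C)O[C:5]1=[CH:1][CH:3]=[CH:7][CH2:4][S:2](=O)(=O)[CH2:6]1`

C4-S2 and C6-S2 have to break, and no bond forms between atoms that start out unbonded: `C[Si](C)(C)O[C:5]1=[CH:1][CH:3]=[CH:7][CH2:4][S:2](=O)(=O)[CH2:6]1>>C[Si](C)(C)O[C:5](/[CH:1]=[CH:3]\[CH:7]=[CH2:4])=[CH2:6].O=[S:2]=O`. The step drawn here, read from left to right, is a cheletropic loss of sulfur dioxide from a 2,7-dihydrothiepine 1,1-dioxide to a hexa-1,3,5-triene whose middle double bond is cis along the chain. Reactant, as I read it: a seven-membered ring running C5, C1, C3, C7, C4, S2, C6 and back to C5, with S2 as its one heteroatom. S2 carries two oxo oxygens and is flanked by two methylene carbons, C4 and C6. C4 is bonded to C7, and C6 to C5. C5 bears the trimethylsilyloxy group through its oxygen and is double-bonded to C1; C3 is double-bonded to C7. C1, C3 and C7 carry one hydrogen each. Redrawing the carbon skeleton as an open chain, C6, C5, C1, C3, C7, C4, with methylene ends at C6 and C4: C4-C7 rises to a double bond, C3-C1 rises to a double bond and C5-C6 rises to a double bond, while C7-C3 drops to a single bond and C1-C5 drops to a single bond. S2 keeps both its oxygens and leaves the carbon skeleton as the small triatomic product. Every barrier here is an electronic energy at B3LYP-D3(BJ)/def2-SVP; the structures are the gas-phase ones throughout, and a solvent model is laid on them in single-point calculations; the zero of every barrier is the reactant at its lowest located minimum. This step's barrier is 17.3 kcal/mol in the gas phase and 17.2 kcal/mol in a conductor-like polarizable continuum model of toluene, a shift of -0.1 kcal/mol with the change of medium. Taking the 137 counted steps of the class together, the shift of the barrier has +0.6 kcal/mol as its median and +0.1 kcal/mol to +0.8 kcal/mol as the span of eight in ten; this step, itself counted, lies below that span. Where a further step of this class comes in, the barrier in the conductor-like model of toluene is estimated as the one in the gas phase plus 0.6 kcal/mol; the margin on that is 0.5 kcal/mol, the span's greatest distance from the median; the margin tells how well the one medium's barrier can stand in for the other's, nothing on the continuum model's accuracy; with 0.5 kcal/mol of margin on 0.6 kcal/mol, eight cases of ten share the sign of the shift, while its size runs from +0.1 kcal/mol to +0.8 kcal/mol. With this step's own numbers the rule reads 17.3 kcal/mol plus 0.6 kcal/mol, or 17.9 kcal/mol, and the calculation in the conductor-like model of toluene has 17.2 kcal/mol, so that 0.7 kcal/mol lies between the two, outside the margin; the barrier in the gas phase, left as it is, lies 0.1 kcal/mol from the value computed in the conductor-like model of toluene: nearer than the rule's estimate. With the geometries unchanged, a better level, ωB97M-V/def2-TZVP, gives this step a gas-phase barrier of 33.8 kcal/mol.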